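`COc1cccc([C:6]2=[C:8](Cl)[CH2:2][O:7][C:9](=O)[CH2:1]2)c1`

C1-C9 breaks and C2-O7 breaks, and those are the two bonds lost; no two atoms get bonded here that were not bonded already. Everything else is a shift of double bonds. C1-C6 rises to a double bond. C8-C2 rises to a double bond. O7-C9 rises to a double bond. C6-C8 drops to a single bond.

Now the molecule, so I can place all that next time I read this. The reactant is `COc1cccc([C:6]2=[C:8](Cl)[CH2:2][O:7][C:9](=O)[CH2:1]2)c1`, a six-membered ring of five carbons and one oxygen. Walking round it from the ring oxygen: O7 is bonded to C9, the carbonyl carbon of the ester group. C9 is bonded to the methylene carbon C1, and C1 to C6. C6 carries the ring's double bond over to C8. C8 is bonded to the second methylene carbon, C2, and C2 is bonded back to O7.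

Groups on the reacting atoms: C6 bears an aryl ring, a phenyl with a methoxy group meta to the point of attachment, so one ring carbon lies between those two positions. C8, its neighbour, bears chlorine. C1 and C2 carry two hydrogens each and no other group.

One molecule goes in and two come out. O7 and C9 leave as carbon dioxide, `O=[C:9]=[O:7]`, with C9 keeping its carbonyl oxygen. The four carbons left behind make an open chain, the diene `COc1cccc([C:6]([C:8](Cl)=[CH2:2])=[CH2:1])c1`, running C1, C6, C8, C2. C1 and C2 are its two methylene ends, and C6 and C8 are its inner carbons. The aryl ring stays on C6, with its methoxy group in the same place, and the chlorine stays on C8.

This reaction's class has a card, which rests on 38 reactions of our own computing; each is, as drawn, a retro-hetero-Diels-Alder loss of carbon dioxide from a 3,6-dihydro-2-pyranone to a diene, and has a path that joins its two ends; all of them start from a 3,6-dihydro-2-pyranone with groups at positions 4 and 5, and have an aryl or hetaryl group as their varied group; this reaction, of which the same holds, is not among them. Energies are electronic energies at ωB97M-V/def2-TZVP//B3LYP-D3(BJ)/def2-SVP in the gas phase; a barrier counts from the minimum at the reactant end of the path. On the card the middle eight tenths of the barriers run from 43.0 kcal/mol to 48.5 kcal/mol, around a median of 44.5 kcal/mol: that median is the estimate for this reaction. Tried on its own members, each left out in turn, the median of the others misses the calculated barrier by 1.7 kcal/mol on the mean; 71% of these estimates lie within two kcal/mol. For this reaction the calculation gives a barrier of 45.3 kcal/mol. Against the card's middle eight tenths this barrier lies inside the span. The estimate is 0.8 kcal/mol too low; this miss is smaller than the card's mean error, 1.7 kcal/mol. At the saddle point, C1-C9 measures 1.70 Å to 1.78 Å in eight of ten of the card's reactions; the estimate, their median, is 1.75 Å, the calculated length 1.72 Å, 0.03 Å apart; C2-O7 measures 2.17 Å to 2.25 Å in eight of ten of the card's reactions; the estimate, their median, is 2.22 Å, the calculated length 2.23 Å, 0.01 Å apart. As judged by how far its bonds have changed, the saddle point is central.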